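How high is the barrier for this step, `s1ccc(C)c1C[N:4]([C@H]1[C@@H]([C@H]2C(C)([C@H](C2)C1)C)C)CCC[CH2:9][Br:3]>>C1([C@H]2C[C@@H]1C[C@@H]([N+:4]1([CH2:9]CCC1)Cc1c(C)ccs1)[C@@H]2C)(C)C.[Br-:3]`, and how long are the two changing bonds at the saddle point?

Good question, and we can take it slowly. The forecaster's first thought on seeing these structures was that N4 should attack C9 from the rear while bromide leaves. The drawing shows a displacement of bromide by an amine of the same chain, which closes a ring.

First, read the drawing. In the reactant the nitrogen is neutral and bears three carbon groups. The product has a five-membered ring, a positive formal charge on its nitrogen and a separate bromide ion. Two bonds change: N4-C9 forms and C9-Br3 breaks.

Now follow the forecaster's reasoning toward a barrier. The forecaster reasoned that a neutral reactant giving an ion pair would separate charge with nothing around to stabilise it. Several features should ease the step. The four-carbon tether should hold the nitrogen lone pair close to C9, and bromide should be a good leaving group. A nitrogen with three alkyl-type substituents should be a strong nucleophile. The departing bromide might also stay near hydrogens around the new positive centre. Other features should make the step harder. The forecaster thought the two large groups on nitrogen would press on it as it became four-coordinate. The ring closure should also bend the nitrogen-carbon-bromine angle away from a straight line. The forecaster judged that these effects would balance at one definite barrier height.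

The forecaster then turned to the lengths. It reasoned that separating charge would demand considerable ionisation, so C9-Br3 should be greatly stretched at the transition state. The forecaster thought the tether would favour a fairly short N4-C9 distance there, one that should remain clearly longer than the final bond.

Now we can turn to the calculation. The scale is gas-phase electronic energy, from the minimum on the reactant side, unless noted. Behind structures and energies stands a neural network potential named OrbMol v2.

The step has a barrier that comes to 27.0 kcal/mol. The blind guess of 23.0 kcal/mol for the barrier proved 4.0 kcal/mol too low. Beside that barrier stands a 3.9 kcal/mol reaction energy between the minima at either end, the products lying together as an ion pair. The barrier belongs to a single starting conformer.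

Next, the geometry. The bond orders are Wiberg values, from GFN2-xTB. The two changing bonds carry a bond order of 0.38 for N4-C9 at the transition state and a bond order of 0.50 for C9-Br3.

Take the bond to bromine. The optimised structures give C9-Br3 at 1.95 Å at the path's start and C9-Br3 measuring 2.55 Å in the transition state. The forecast of 2.55 Å for C9-Br3 turned out right to the printed digit.

That leaves the bond to nitrogen, with N4-C9 measuring 1.55 Å at the path's end and N4-C9 measuring 2.00 Å at the saddle point. The guess of 2.05 Å for N4-C9 was 0.05 Å too long. The potential aims to copy ωB97M-V with def2-TZVPD. The uphill reaction energy belongs to the gas phase. A polar solvent stabilises the ammonium and bromide ions, and there such a ring closure runs downhill.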